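The problem as set: take the step `C[C:6](=O)[N:7](C)[CH:2](C)[CH:4]=O>>C[C:6](=O)[CH:2](C)[N:7](C)[CH:4]=O`. How high is the barrier, and where does the transition state lie between the two sides? The convention for the answer is this: unless something else is named, an energy here is an electronic energy at B3LYP-D3/TZVP in the gas phase, and a barrier is counted from the reactant as the data set optimised it on its own. Bond orders and charges are ours, at B3LYP-D3(BJ)/def2-SVP on the geometries of the RGD1 data set; the energies are that set's own, at B3LYP-D3/TZVP; the set assigned the saddle point to this reaction with a trained classifier, and it reports no path followed from it at a DFT level. The data set lists this step in the opposite direction: the side told here as the reactant is the one that it lists as the product, and the barrier told here is counted from the data set's own energies of the saddle point and of that side.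

I begin with the drawing. In the reactant, N7 carries an acetyl group through C6, a methyl group, and the carbon C2. C2 carries a methyl group, a hydrogen, and the aldehyde carbon C4. In the product, C2 holds the acetyl carbon C6, and N7 holds the formyl carbon C4. N7 and C2 are bonded to each other on both sides. So two carbonyl groups swap places across that bond.

I list the bonds. C2-C4 breaks. N7-C6 breaks. C2-C6 forms. N7-C4 forms. That makes four changing bonds, and the reacting atoms C2, C4, C6 and N7 form a ring of four atoms at the saddle point. One molecule goes in, one molecule comes out.

Now, how high? The forecaster reasoned that a four-centre exchange of this kind should have poor orbital overlap for making and breaking bonds at once. It reasoned that the partial double-bond character of the amide linkage would have to be given up. The forecaster judged the two sides to be close in energy, so that the barrier would be set almost wholly by the four-centre arrangement. A very high barrier was expected on those grounds.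

For this case the calculation gives a barrier in electronic energy at B3LYP-D3/TZVP in the gas phase (above the reactant as the data set optimised it on its own) that comes to 74.4 kcal/mol. On the height: the blind forecast of 65.0 kcal/mol for the barrier in electronic energy at B3LYP-D3/TZVP in the gas phase (above the reactant as the data set optimised it on its own) lies 9.4 kcal/mol under the calculated value.

I check the balance of the two sides next. The calculation gives a -5.8 kcal/mol reaction energy in electronic energy at B3LYP-D3/TZVP in the gas phase (between the molecules of the two sides, each as the data set optimised it on its own). At this level the two sides lie further apart in energy than the forecaster judged. The way back then faces a reverse barrier of 80.2 kcal/mol in electronic energy at B3LYP-D3/TZVP in the gas phase (above the product as the data set optimised it on its own).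

Now the geometry at the saddle point. The forecaster expected the breaking bond from C2 to the aldehyde carbon to be strongly stretched. It reasoned that the forming bond from C2 to the acetyl carbon should be a little longer than that, because the heavier acetyl group would approach more slowly while the exchange at nitrogen would run somewhat ahead.

The calculated saddle point shows 2.36 Å for C2-C4 and 1.52 Å for N7-C6 and 2.12 Å for C2-C6 and 1.50 Å for N7-C4 at the transition state. The guess that C2-C6 would be a little longer than C2-C4 did not hold: it is the shorter of the two. On the breaking carbon-carbon bond: the forecast of 2.10 Å for C2-C4 is 0.26 Å shorter than the calculated value. On the forming carbon-carbon bond: the forecast of 2.15 Å for C2-C6 is 0.03 Å longer than the calculated value and counts as a hit.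

How far has each bond changed there? I need a measure, and I fix it: the bond orders are of Wiberg's kind, in the IAO basis and the charges are IAO charges, at B3LYP-D3(BJ)/def2-SVP on the data set's geometries. I take the two bonds at C2: C2-C4 has made 84% of its change in bond order at the transition state, and C2-C6 has made 34% of its change in bond order. I take the two bonds at N7: N7-C6 has made 33% of its change in bond order, and N7-C4 has made 70% of its change in bond order. Within the breaking pair, the bond order of C2-C4 at the transition state, 0.16, is smaller than that of N7-C6, 0.80. Within the forming pair, the bond order of C2-C6 at the transition state, 0.33, is smaller than that of N7-C4, 0.85. For the acetyl carbon alone, C2-C6 and N7-C6 are about equally far along at the transition state.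

Where do the charges sit in this picture? The calculation finds C2 with a charge of -0.32 e at the transition state and N7 with a charge of -0.01 e. The two carbonyl carbons appear as C6 with a charge of 0.39 e and C4 with a charge of 0.29 e.

The last question is the position of the saddle point between the two sides. Over the whole set, the four forming and breaking bonds have made 55% of their change in bond order on average. I commit: the transition state is central.

Answer: a barrier of 74.4 kcal/mol in electronic energy at B3LYP-D3/TZVP in the gas phase (above the reactant as the data set optimised it on its own); a central transition state.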